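The forecaster had the drawn structures, the bonds that change, the level and the medium in front of it, and it saw no number of any kind from the calculation. The step on its desk was `C[CH:8]=[N+:5]=[N-:9].CCO[C:7](C)=[CH2:2]>>CCO[C@:7]1(C)[N:9]=[N:5][C@@H:8](C)[CH2:2]1`. As drawn, from left to right, this step is a 1,3-dipolar cycloaddition of a diazo compound to an alkene. Partner A is `C[CH:8]=[N+:5]=[N-:9]`, which bears N5, C8 and N9, and partner B is `[CH2:2]=[C:7](C)OCC`, which bears C2 and C7.

The drawing tells a good deal. C8 carries a methyl group and one hydrogen and is joined to N5, and N5 is joined to the end nitrogen N9. In partner B, C7 carries an ethoxy group and a methyl group, while C2 is the bare methylene end of the double bond. Two bonds form, C8-C2 and N9-C7. C8-N5 and C2-C7 each drop to a single bond. The product is a ring of five atoms, C8, N5, N9, C7 and C2, with a double bond between the two nitrogens, and C7 keeps its ethoxy and methyl groups while C8 keeps its methyl group.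

The forecaster thought of C8 as the nucleophilic end of the diazo unit, helped by its methyl group. It judged that C2 would be the nucleophilic end of the alkene, and it reasoned that both reacting ends would be electron-rich. The forecaster argued that the oxygen on C7 would raise the barrier against a bare alkene. It expected the methyl group on C8 to lift the occupied level of the diazo unit and partly offset that cost. The forecaster judged the barrier from that balance.

The forecaster pictured C2 as an open end that should pair readily with C8. It reasoned that N9 would have to reach a carbon flanked by methyl and ethoxy, and that this contact would be the weaker one. It expected N9-C7 to stay the longer of the two forming bonds at the transition state. The forecaster expected both forming bonds to be still long and both partners to be only slightly bent. It concluded that the transition state would lie early on the path.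

Now to the calculation. The path has a single stage, and the saddle point has a single imaginary frequency of 477i cm-1. How high is that saddle point? To start with the convention, unless something else is named, barriers are counted from the separated molecules and given in electronic energy, in the gas phase, at PBE0-D3(BJ)/def2-TZVP//B3LYP-D3(BJ)/def2-SVP. One set of structures, the saddle point and the minima on both sides as optimised at B3LYP-D3(BJ)/def2-SVP, gives a barrier in electronic energy above the separated molecules in the gas phase of 16.5 kcal/mol at B3LYP-D3(BJ)/def2-SVP, 16.5 kcal/mol at PBE0-D3(BJ)/def2-SVP, 20.8 kcal/mol at ωB97M-V/def2-TZVP, 20.2 kcal/mol at ωB97X-D/6-311+G(d,p) and 18.4 kcal/mol at PBE0-D3(BJ)/def2-TZVP. The blind forecast of 21.0 kcal/mol for the barrier in electronic energy above the separated molecules at PBE0-D3(BJ)/def2-TZVP//B3LYP-D3(BJ)/def2-SVP in the gas phase turned out 2.6 kcal/mol too high. The step as a whole comes with a -36.9 kcal/mol reaction energy at PBE0-D3(BJ)/def2-TZVP//B3LYP-D3(BJ)/def2-SVP in the gas phase, in electronic energy, between the separate, relaxed molecules of the two sides.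

The next thing a synthetic chemist asks about is the solvent. Going from the gas phase to a conductor-like polarizable continuum model of acetonitrile at B3LYP-D3(BJ)/def2-SVP, in electronic energy, moves the barrier, counted from the separated molecules, by 0.8 kcal/mol: the two values count as about the same. Going from the gas phase to a conductor-like polarizable continuum model of toluene at B3LYP-D3(BJ)/def2-SVP, in electronic energy, moves the barrier, counted from the separated molecules, by 0.5 kcal/mol: the two values count as about the same.

What does it cost to bend the two molecules into their saddle-point shapes? The electronic distortion energy of partner A at B3LYP-D3(BJ)/def2-SVP in the gas phase, 18.9 kcal/mol, is larger than that of partner B, 11.4 kcal/mol. The 18.9 kcal/mol of electronic energy to distort partner A, the 11.4 kcal/mol of electronic energy to distort partner B and the electronic interaction energy of -13.8 kcal/mol between them add up to the barrier of 16.5 kcal/mol in electronic energy above the separated molecules at B3LYP-D3(BJ)/def2-SVP in the gas phase. On the orbital side, the gap from the HOMO of partner A to the LUMO of partner B at B3LYP-D3(BJ)/def2-SVP, 6.5 eV, is larger than the gap from the HOMO of partner B to the LUMO of partner A at B3LYP-D3(BJ)/def2-SVP, 4.8 eV.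

Then comes the geometry of the saddle point, one forming bond at a time. The optimised structure has C8-C2 measuring 2.22 Å at the transition state. The forecast of 2.20 Å for C8-C2 turned out 0.02 Å too short, which counts as a hit. The contact at the nitrogen end shows N9-C7 measuring 2.40 Å. The forecast of 2.62 Å for N9-C7 turned out 0.22 Å too long. For scale, the finished ring has C8-C2 measuring 1.53 Å at the product end of the path and N9-C7 measuring 1.52 Å.

One last question needs a yardstick. By bond order is meant the Wiberg bond order in the IAO basis, by charge the IAO charge, at B3LYP-D3(BJ)/def2-SVP. The saddle point shows a C8-C2 bond order of 0.35 at the transition state and an N9-C7 bond order of 0.24. Within the partners it shows a C8-N5 bond order of 1.29, a C2-C7 bond order of 1.53 and an N5-N9 bond order of 2.23. C8-C2 has covered 35% of the way to its product bond order, and N9-C7 has covered 26% of the way to its product bond order. The two forming bonds have made 31% of their change in bond order on average. The blind forecast that the transition state would be early holds: this is an early transition state.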